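`CC(=O)[C:1]#[N+:4][O-:6].c1csc([CH:2]=[CH2:7])c1`

Student: When somebody quotes a barrier for this cycloaddition, how high is it, and at which level?

Tutor: Start with the ring in which the bonds change. At the saddle point the reacting atoms form a ring of five atoms: C1, N4 and O6 come from `CC(=O)[C:1]#[N+:4][O-:6]`, and C2 and C7 come from the vinyl group of `c1csc([CH:2]=[CH2:7])c1`. Read the drawn structures. C1 carries the acetyl group and is triply bonded to N4, which bears a formal positive charge, while O6 bears the negative one. C2 is the vinyl carbon attached to the thiophene ring, and C7 is the methylene end. Two bonds form: C1-C7 forms and O6-C2 forms. Within the same step C1-N4 drops to a double bond and C7-C2 drops to a single bond. The product `CC(=O)[C:1]1=[N:4][O:6][C@@H:2](c2cccs2)[CH2:7]1` keeps the acetyl group on C1 and the thienyl group on C2, next to the ring oxygen.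

Now to your question. The saddle point and the minima on both sides were optimised at B3LYP-D3(BJ)/def2-SVP, and every other level here is a single point on those geometries. A convention is needed before any energy appears: energies are given in electronic energy at B3LYP-D3(BJ)/def2-SVP in the gas phase, unless something else is named, and a barrier is counted from the separated molecules. What does the geometry's own level say about the climb? For this approach of the two molecules the calculation finds a barrier of 2.6 kcal/mol in electronic energy above the separated molecules at B3LYP-D3(BJ)/def2-SVP in the gas phase. The ring closure comes with a -43.9 kcal/mol reaction energy in electronic energy between the separate, relaxed molecules of the two sides at B3LYP-D3(BJ)/def2-SVP in the gas phase.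

What does each of the other two levels make of the same step? Take them by name, one at a time. The single points of one of them yield a barrier of 9.6 kcal/mol in electronic energy above the separated molecules at M06-2X/def2-TZVP//B3LYP-D3(BJ)/def2-SVP in the gas phase. As for the shift, set against B3LYP-D3(BJ)/def2-SVP, M06-2X/def2-TZVP//B3LYP-D3(BJ)/def2-SVP raises the barrier, counted from the separated molecules, by 7.0 kcal/mol, both in electronic energy in the gas phase. Its value for the whole step is a -48.1 kcal/mol reaction energy in electronic energy between the separate, relaxed molecules of the two sides at M06-2X/def2-TZVP//B3LYP-D3(BJ)/def2-SVP in the gas phase.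

The remaining level returns a barrier of 4.8 kcal/mol in electronic energy above the separated molecules at PBE0-D3(BJ)/def2-TZVP//B3LYP-D3(BJ)/def2-SVP in the gas phase, and for the whole step a -48.5 kcal/mol reaction energy in electronic energy between the separate, relaxed molecules of the two sides at PBE0-D3(BJ)/def2-TZVP//B3LYP-D3(BJ)/def2-SVP in the gas phase. For its shift, set against B3LYP-D3(BJ)/def2-SVP, PBE0-D3(BJ)/def2-TZVP//B3LYP-D3(BJ)/def2-SVP raises the barrier, counted from the separated molecules, by 2.2 kcal/mol, both in electronic energy in the gas phase.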